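`c1c(c[c:2]([NH:1][C:4](=[O:5])[c:3]2n(c(c3C(CCCCc32)=O)C)C)c(c1)OC)S(=O)(N1CCCCC1)=O`

Around C4-N1, the carbon end holds the carbonyl oxygen O5 and a pyrrole ring joined through C3, and the nitrogen end holds H1 and a benzene ring joined through C2. The pyrrole carries a methyl on its nitrogen and another on a ring carbon, and it shares an edge with a ketone ring; the benzene ring carries a methoxy group beside C2 and a piperidine sulfonyl group farther round.

`c1c(c[c:2]([NH:1][C:4](=[O:5])[c:3]2n(c(c3C(CCCCc32)=O)C)C)c(c1)OC)S(=O)(N1CCCCC1)=O`

No bond forms or breaks: this is a turn about the bond from carbon to nitrogen in an N-aryl amide. The moving part is C4-N1, with the amide carbon on one end and the aryl nitrogen on the other. Both energies and geometries were computed with OrbMol v2, a neural network potential.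

The forecaster began by placing H1 beside O5 in the starting form, which left the aryl ring opposite the carbonyl oxygen and facing the pyrrole, the less favoured arrangement for an amide of this sort. The final form, with C2 beside O5 and H1 pointing away, looked like the usual secondary amide, and the forecaster judged it clearly lower: the aryl ring could lie almost flat with the amide plane, the methoxy oxygen could accept a hydrogen bond from H1, and an aromatic hydrogen could touch O5. The starting form, by contrast, pressed the aryl ring against the pyrrole, whose methyl on nitrogen and ring methylene flanked C4, and only some offset stacking gave relief. The barrier, the forecaster reasoned, came from breaking the donation of the nitrogen lone pair into the carbonyl, a donation already weakened by the aryl ring competing for that pair and by the electron-rich pyrrole feeding C4. Climbing from a strained start, with some crowding eased at the saddle, looked cheaper than the climb for an ordinary anilide from its stable side. At the saddle the lone pair was pictured at right angles to the carbonyl system, with C4-N1 stretching toward a single bond and the nitrogen turning pyramidal.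

Now the calculation. The measure is gas-phase electronic energy, from the starting form. The path from the starting form crosses a 13.6 kcal/mol barrier. The barrier comes from one starting conformer. The end lies 1.7 kcal/mol above the start, and that leaves a return barrier of 11.9 kcal/mol.

On to the geometry. The side of O5 is held by H1 in the starting form and by C2 in the final form. At the top of the barrier the torsion O5-C4-N1-H1 comes to 68°; it is about 10° in the starting form and about 180° in the final form. The torsion angle O5-C4-N1-C2 reads -61° at the top of the barrier, against about -160° in the starting form and about -10° in the final form. At the top of the barrier H1 and C2 straddle the carbonyl plane and lean toward O5. C4-N1 is 1.45 Å at the top of the barrier, against 1.37 Å in the starting form and 1.37 Å in the final form. At the top of the barrier the sum of the three bond angles at N1 comes to about 340°; it is 359° in the starting form and 359° in the final form. In the starting form C4-O5 is 1.22 Å, at the top of the barrier 1.21 Å, in the final form 1.22 Å. In the starting form C4-C3 is 1.48 Å, at the top of the barrier 1.45 Å, in the final form 1.48 Å. The potential imitates ωB97M-V in def2-TZVPD. C2-N1 turns as well on the way, and the group joined through C4-C3 turns as well. Just one of the two paths over the top was followed.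

Now back to the forecast. On the barrier the forecaster gave 11.5 kcal/mol, which is 2.1 kcal/mol too low. The guess for the end minus the start, -6.0 kcal/mol, ended up 7.7 kcal/mol too low. The forecast of 1.43 Å for the axis at the saddle point lay 0.02 Å too short.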